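`Brc1ccc(S[C:3]([O:1][CH2:2][CH:6]=[CH2:4])=[S:7])cc1`

Begin with the ring of atoms in which the bonds change: at the saddle point six reacting atoms, O1, C2, C6, C4, S7 and C3, form a chair, and the step itself is `Brc1ccc(S[C:3]([O:1][CH2:2][CH:6]=[CH2:4])=[S:7])cc1>>Brc1ccc(S[C:3](=[O:1])[S:7][CH2:4][CH:6]=[CH2:2])cc1`. The step drawn here, read from left to right, is a concerted [3,3] rearrangement of an O-allylic thiono compound to the S-allylic thiolo compound. What are you looking at on the left? In the reactant `[CH2:4]=[CH:6][CH2:2][O:1][C:3](=[S:7])Sc1ccc(Br)cc1`, C3 has a double bond to S7, a single bond to O1, and a single bond to a sulfur that carries a para-bromophenyl ring. O1 bears the allyl group, and you read that chain as C2, a methylene joined to O1, then C6, a carbon with one hydrogen, then C4, a methylene end doubly bonded to C6. Which bonds must change? S7-C4 forms, and O1-C2 breaks. In the drawing, C3-O1 rises to a double bond and S7-C3 drops to a single bond, while C2-C6 rises to a double bond and C6-C4 drops to a single bond. And what is new in the product `[CH2:2]=[CH:6][CH2:4][S:7][C:3](=[O:1])Sc1ccc(Br)cc1`? C3 now bears a carbonyl oxygen, O1, and two sulfurs; S7 bears the allyl chain through C4, and C2 is now the methylene end. In this class one molecule passes through the saddle point; level, geometries and harmonic frequencies: B3LYP-D3(BJ)/def2-SVP; an ideal gas, 298.15 K, 1 atm; barriers count from the reactant at its lowest located minimum. A Gibbs free energy of activation adds to the electronic barrier the changes in zero-point energy, thermal enthalpy and, times minus the temperature, entropy. For this step the calculation gives 26.4 kcal/mol in electronic energy and 25.5 kcal/mol in free energy: its correction is -0.9 kcal/mol. In the 236 steps counted for this class the median correction is -0.9 kcal/mol, four in five from -1.6 kcal/mol to -0.1 kcal/mol; this step's correction lies inside that range. On a further step of the class take 0.9 kcal/mol off the electronic barrier and keep a margin of 0.8 kcal/mol: that held in at least four of five counted steps. Checked on this step itself: 25.5 kcal/mol from the rule, 25.5 kcal/mol from the calculation, a distance of 0.0 kcal/mol, inside the margin.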